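`C=[C:3]([O:4]N)/[CH:8]=[CH:6]/O`

I start with the bonds. C6-O4 forms. C3-O4 breaks. That is what I read off `C=[C:3]([O:4]N)/[CH:8]=[CH:6]/O>>C=[C:3]=[CH:8][CH:6](O)[O:4]N`.

Now the reactant, `C=[C:3]([O:4]N)/[CH:8]=[CH:6]/O`. O4 carries an amino group and sits on C3. C3 also holds a terminal methylene group through a double bond. C3 is joined to C8, and C8 is double-bonded to C6. C6 carries a hydroxyl group.

Now the product, `C=[C:3]=[CH:8][CH:6](O)[O:4]N`. O4 is attached to C6, with its amino group still on it. C6 keeps its hydroxyl group. C3 is doubly bonded on both sides, to the methylene carbon and to C8. So the oxygen walks from one end of a three-carbon chain to the other. C3-C8 rises to a double bond. C6-C8 drops to a single bond.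

I count the atoms involved: C3, C8, C6 and O4. At the transition state the reacting atoms form a ring of four atoms.

My questions are these. Where on the path does the transition state lie? How far from each carbon is O4 there? Do the two bonds to O4 change together or one after the other? How high is the barrier?

I need conventions. For energies, barriers are counted from the minimum at the reactant end of the path; unless something else is named they are given in electronic energy, in the gas phase, at B3LYP-D3(BJ)/def2-SVP. For the bonds, the bond orders are of Wiberg's kind, in the IAO basis.

I walk the path from the reactant end. I watch O4 and its two distances, to C3 and to C6. The location comes out of the calculation: the transition state lies at 48% of the stretch of the path in which the bonds change. I look at the molecule right there. Computed, at 48% of the stretch of the path in which the bonds change the electronic energy at B3LYP-D3(BJ)/def2-SVP in the gas phase is 63.7 kcal/mol above the minimum at the reactant end of the path, with C6-O4 at 2.00 Å (bond order 0.40), C3-O4 at 2.00 Å (0.37).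

That point is the top, and I write down its height. The path itself has a barrier in electronic energy above the minimum at the reactant end of the path at B3LYP-D3(BJ)/def2-SVP in the gas phase that comes to 63.7 kcal/mol. A single-point energy on the same geometry gives a barrier in electronic energy above the minimum at the reactant end of the path at ωB97M-V/def2-TZVP//B3LYP-D3(BJ)/def2-SVP in the gas phase that comes to 67.3 kcal/mol.

Next I go on toward the product end. What to watch now is how O4 stands relative to C6, and what remains between O4 and C3. Close to the end of the stretch, at 98% of the stretch of the path in which the bonds change the electronic energy at B3LYP-D3(BJ)/def2-SVP in the gas phase is 37.2 kcal/mol above the minimum at the reactant end of the path, with C6-O4 at 1.50 Å (bond order 0.88), C3-O4 at 2.40 Å (0.03).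

One question is left, the sequence of the two bonds to O4. I have followed both of them along the path. Does the path split into separate parts? In the calculation, along the path the bonds change in one stage. As for the sequence, along the path C6-O4 lags behind C3-O4.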